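Faced with `C[Si:8](C)(C)[C:4](c1ccc(OC(F)(F)F)cc1)=[O:9]>>C[Si:8](C)(C)[O:9][C:4]c1ccc(OC(F)(F)F)cc1`, the forecaster pictured Si8 bridging C4 and O9 as it crossed the carbonyl group. The step drawn here, read from left to right, is a 1,2-shift of silicon from carbon to oxygen in an acylsilane. Read from the drawing, C4 in the acylsilane carries Si8, the aryl ring and a double bond to O9, and three methyl groups stay on Si8 throughout. The aryl ring bears a trifluoromethoxy group para to C4. In the drawn product Si8 stands on O9, and C4 keeps two neighbours, the aryl ring and O9, as a divalent carbon. Si8-O9 forms, Si8-C4 breaks, and C4-O9 drops to a single bond.

The forecaster judged this divalent product to be much less stable than the acylsilane. It expected the step to be strongly endergonic. The forecaster reasoned that the transition state should therefore look like the product. Si8-C4 should already be stretched considerably from its normal value. Si8-O9 should be largely formed and should stay somewhat longer than the final bond. The forecaster thought the strong new bond between silicon and oxygen would keep the barrier within reach. It expected the trifluoromethoxy group to nudge the barrier upward a little. It guessed one figure for the barrier, one length for each of the two bonds and a late position on the path.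

The geometries come first, beginning with the bond to carbon. The path opens with Si8-C4 at 1.95 Å at the reactant end of the path. The calculation locates Si8-C4 at 2.04 Å at the transition state. The forecast of 2.25 Å for Si8-C4 came out 0.21 Å too long. The bond to oxygen is the second distance to read. The optimised structure has Si8-O9 at 1.88 Å; the forecast of 1.95 Å for Si8-O9 came out 0.07 Å too long, which counts as a hit. The path closes with Si8-O9 at 1.75 Å at the product end of the path.

The electronic description of the same structures is the next matter. Bond orders are Wiberg bond orders in the IAO basis and charges are IAO charges, at B3LYP-D3(BJ)/def2-SVP. Read that way, the transition state carries an Si8-O9 bond order of 0.40 at the transition state beside an Si8-C4 bond order of 0.49. The carbonyl bond has its own reading, a C4-O9 bond order of 1.55. Si8-O9 stands at 58% of its change in bond order, and Si8-C4 stands at 43% of its change in bond order. Si8-O9 is further along than Si8-C4 at the transition state. On average the two forming and breaking bonds stand at 50% of their change in bond order at the transition state. The blind forecast that the transition state would be late does not hold: the saddle point is central.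

The charges are read in pairs. Si8 shows a charge of 1.03 e on Si8 at the reactant end of the path and then a charge of 1.23 e on Si8 at the transition state. For C4 the pair is a charge of 0.11 e on C4 at the reactant end of the path and a charge of 0.01 e on C4 at the transition state. O9 shows a charge of -0.40 e on O9 at the reactant end of the path and then a charge of -0.47 e on O9 at the transition state.

Energies close the account. What follows is free energy (low modes after Grimme, 1 atm) at ωB97M-V/def2-TZVP on geometries from B3LYP-D3(BJ)/def2-SVP in the gas phase wherever nothing else is named, with each barrier counted from the minimum at the reactant end of the path. The step as drawn has a reaction energy in free energy (low modes after Grimme, 1 atm) between the minima at the two ends of the path at ωB97M-V/def2-TZVP//B3LYP-D3(BJ)/def2-SVP in the gas phase that comes to 20.6 kcal/mol. Two continuum media can be tried on the same step. Going from the gas phase to the SMD (solvation model based on density) continuum model of acetonitrile at B3LYP-D3(BJ)/def2-SVP, in electronic energy, raises the barrier, counted from the minimum at the reactant end of the path, by 1.3 kcal/mol. Going from the gas phase to the SMD (solvation model based on density) continuum model of toluene at B3LYP-D3(BJ)/def2-SVP, in electronic energy, moves the barrier, counted from the minimum at the reactant end of the path, by 0.5 kcal/mol, which counts as about the same. The height of the climb in free energy is the last question. On the geometries optimised at B3LYP-D3(BJ)/def2-SVP, the saddle point's and those of the minima on both sides, the barrier in free energy (low modes after Grimme, 1 atm) above the minimum at the reactant end of the path in the gas phase comes to 34.4 kcal/mol at B3LYP-D3(BJ)/def2-SVP, 30.5 kcal/mol at B3LYP/6-31G(d), 28.0 kcal/mol at M06-2X/def2-TZVP, 34.4 kcal/mol at ωB97X-D/def2-SVP and 27.6 kcal/mol at ωB97M-V/def2-TZVP. The blind forecast of 28.0 kcal/mol for the barrier in free energy (low modes after Grimme, 1 atm) above the minimum at the reactant end of the path at ωB97M-V/def2-TZVP//B3LYP-D3(BJ)/def2-SVP in the gas phase came out 0.4 kcal/mol too high, which counts as a hit.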